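Which bonds have to be made and broken, named by their atom labels, in `[CH2:3]=[CH2:7].C[CH:6](O)[CH:4](N)O>>[CH3:7][CH3:3].C/[C:6](O)=[C:4](/N)O`?

What changes in this step is this: two carbon-hydrogen bonds form, two carbon-hydrogen bonds break, a carbon-carbon single bond becomes a double bond and a carbon-carbon double bond becomes a single bond; the class of this step holds steps that start from two molecules, taken from a public data set and computed anew, that share one pattern of such changes with it. The class takes in which changing bonds share an atom and leaves out all else in a structure; in size the members go up to 10 non-hydrogen atoms.

What does each molecule bring to the step? The first molecule is ethene, in which C3 and C7 are two methylene ends joined by a double bond. The second is a saturated chain of three carbons. C4 is an end carbon of that chain, and it bears an amino group, a hydroxyl group and H4. C6 is the middle carbon, bonded to C4, and it bears a methyl group, a hydroxyl group and H6.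

Where does each hydrogen end up? For H4, C4-H4 breaks and C7-H4 forms. For H6, C6-H6 breaks and C3-H6 forms. Each hydrogen of the chain therefore ends on its own carbon of ethene.

What do the reacting atoms make at the saddle point? They form a ring of six atoms, running through C7, H4, C4, C6, H6 and C3.

What is new in the products? C4-C6 rises to a double bond, with the amino and hydroxyl groups on C4 and the methyl and hydroxyl groups on C6. C7-C3 drops to a single bond, and the former ethene is now ethane.

The two barriers told here count from the separated molecules; in this class two molecules meet at the saddle point; all at B3LYP-D3(BJ)/def2-SVP in the gas phase, the geometries and harmonic frequencies too. Zero-point energy is what a molecule's vibrations keep at absolute zero; a barrier takes in its change from starting point to saddle point.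

This step's barrier goes from 41.5 kcal/mol in electronic energy to 38.1 kcal/mol with zero-point energy: by -3.4 kcal/mol. Four in five of 74 counted steps of the class show a correction from -4.0 kcal/mol to -2.7 kcal/mol, median -3.3 kcal/mol; this step's correction lies inside that range.

To estimate a further step of this class, take 3.3 kcal/mol off its electronic barrier and expect to be within 0.7 kcal/mol, as for at least four in five counted steps. Checked on this step itself: 38.2 kcal/mol from the rule, 38.1 kcal/mol from the calculation, a distance of 0.1 kcal/mol, inside the margin. B3LYP-D3(BJ)/def2-SVP puts this step's electronic barrier too low: on the same geometries ωB97M-V/def2-TZVP gives 53.1 kcal/mol.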